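`[H]/N=[C:7](C(C)=N)/[C:5](=[CH:4]\[NH2:6])[NH2:3]`

Two bonds carry this rearrangement: C7-C4 forms and C7-C5 breaks. In the reactant `[H]/N=[C:7](C(C)=N)/[C:5](=[CH:4]\[NH2:6])[NH2:3]`, C7 is an imine carbon attached to C5, and C5 bears the amino nitrogen N3 and is drawn with a double bond to C4. C4 holds one hydrogen and the amino nitrogen N6. In the product `[H]/N=C(C)/[C:7](=N\[H])[CH:4]([C-:5]=[NH2+:3])[NH2:6]`, C7 stands on C4, so the imine carbon has moved from one carbon of the old double bond to its neighbour. C5-C4 drops to a single bond, and C5-N3 rises to a double bond. As drawn, C5 now carries a formal negative charge and N3 a formal positive one. At the saddle point the reacting atoms C7, C5 and C4 form a ring of three atoms.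

The saddle point and the minima on both sides were optimised at B3LYP-D3(BJ)/def2-SVP; every other level enters as a single point on those structures. What remains open for this case can be put as questions. How high is the climb for such a shift of a carbon substituent? How far does that number move when the level is changed? What does the dispersion term contribute? As to convention, barriers are counted from the minimum at the reactant end of the path; unless something else is named they are given in electronic energy, in the gas phase, at B3LYP-D3(BJ)/def2-SVP.

For the barriers, the calculation gives the following answer: the barrier in electronic energy above the minimum at the reactant end of the path in the gas phase, always with the saddle point and the minima on both sides as optimised at B3LYP-D3(BJ)/def2-SVP, comes to 67.9 kcal/mol at B3LYP-D3(BJ)/def2-SVP, 67.9 kcal/mol at B3LYP/def2-SVP and 64.4 kcal/mol at M06-2X/def2-TZVP.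

The reaction energies form a separate matter. With the geometry's own level the calculation gives a reaction energy in electronic energy between the minima at the two ends of the path at B3LYP-D3(BJ)/def2-SVP in the gas phase that comes to 42.6 kcal/mol. The dispersion-free variant gives a reaction energy in electronic energy between the minima at the two ends of the path at B3LYP/def2-SVP//B3LYP-D3(BJ)/def2-SVP in the gas phase that comes to 42.9 kcal/mol. The remaining level gives a reaction energy in electronic energy between the minima at the two ends of the path at M06-2X/def2-TZVP//B3LYP-D3(BJ)/def2-SVP in the gas phase that comes to 38.8 kcal/mol.

The shifts of the barrier come next, in the same order of levels. On the dispersion term, at B3LYP-D3(BJ)/def2-SVP, in electronic energy, the D3(BJ) dispersion term moves the barrier, counted from the minimum at the reactant end of the path, by 0.1 kcal/mol, which counts as about the same. As for the change of level, going from B3LYP-D3(BJ)/def2-SVP to M06-2X/def2-TZVP//B3LYP-D3(BJ)/def2-SVP, in electronic energy in the gas phase, lowers the barrier, counted from the minimum at the reactant end of the path, by 3.5 kcal/mol.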